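What happens to `[CH2:3]=[CH:1][C@H:7](c1ccccc1Cl)[N+:8](C)(C)[O-:6]` when its allylic group moves from nitrogen to oxygen, and how do the routes to the two alkenes compare?

Let us take it slowly, and begin with the drawing. C7 carries four different things: one hydrogen, the chlorophenyl ring, the vinyl group through C1, and N8. The chlorine sits on the ring carbon next to the one bonded to C7. N8 carries two methyl groups as well as O6, with a formal positive charge on N8 and a formal negative charge on O6. In the vinyl group, C1 is the inner carbon and C3 is the methylene end. Walk along the chain and you meet O6, N8, C7, C1 and C3 in turn. The two ends of that walk are the atoms that become bonded.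

Now write out the change with labels. The step to the Z-alkene is `C[N+:8](C)([C@@H:7](c1ccccc1Cl)[CH:1]=[CH2:3])[O-:6]>>C[N:8](C)[O:6][CH2:3]/[CH:1]=[CH:7]\c1ccccc1Cl`, and the step to the E-alkene is `C[N+:8](C)([C@@H:7](c1ccccc1Cl)[CH:1]=[CH2:3])[O-:6]>>C[N:8](C)[O:6][CH2:3]/[CH:1]=[CH:7]/c1ccccc1Cl`. C3-O6 forms and C7-N8 breaks. C1-C7 rises to a double bond, and C3-C1 drops to a single bond. O6 stays on N8, the two methyl groups stay on N8, and the ring stays on C7.

Both paths therefore make and break the very same bonds, from the same starting structure. The fork lies in the name of the new double bond. In `C[N:8](C)[O:6][CH2:3]/[CH:1]=[CH:7]\c1ccccc1Cl`, the Z-alkene, the ring on C7 and the C3 end stand on the same side of C1-C7. In `CN(C)OC/C=C/c1ccccc1Cl`, the E-alkene, they stand on opposite sides.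

That leaves several open questions. How long are C3-O6 and C7-N8 at each transition state? How high is each barrier above the shared reactant? And where do the two transition states differ from each other?

Start with the geometry, one path at a time. One optimised structure has lengths of 2.63 Å for C3-O6 and 2.01 Å for C7-N8 at the Z-alkene transition state. The other has lengths of 2.67 Å for C3-O6 and 1.99 Å for C7-N8 at the E-alkene transition state.

Next come the heights, and a word on what the energies mean: unless something else is named, an energy here is an electronic energy at ωB97M-V/def2-TZVP on geometries from B3LYP-D3(BJ)/def2-SVP in the gas phase, and a barrier is counted from the reactant at its lowest located minimum. Set side by side, from the E-alkene path to the Z-alkene path the barrier in electronic energy above the reactant at its lowest located minimum at ωB97M-V/def2-TZVP//B3LYP-D3(BJ)/def2-SVP in the gas phase goes up by 4.2 kcal/mol, from 15.9 kcal/mol to 20.1 kcal/mol. The E-alkene path is favoured over the Z-alkene path, of the paths computed.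

The two alkenes themselves raise a separate question: how do the two sides of each reaction compare? In the calculation, the reaction energy in electronic energy between the separate, relaxed molecules of the two sides at ωB97M-V/def2-TZVP//B3LYP-D3(BJ)/def2-SVP in the gas phase on the E-alkene path, -13.3 kcal/mol, and that on the Z-alkene path, -12.9 kcal/mol, are about the same.

To look inside the transition states we need a measure of how far a bond has changed, and here bond orders are Wiberg bond orders in the IAO basis, at B3LYP-D3(BJ)/def2-SVP. The two paths are about the same in the C7-N8 distance, the share of its change in bond order that C3-O6 has made and the share of its change in bond order that C7-N8 has made, all at the transition state.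

Now the forming bond itself, the one distance still to compare: C3-O6 at the Z-alkene transition state, 2.63 Å, is shorter than that bond at the E-alkene transition state, 2.67 Å. Within each path, which of the two changing bonds has come further? At the E-alkene transition state, C7-N8 is further along than C3-O6, and at the Z-alkene transition state, C3-O6 is less advanced than C7-N8. And where do these structures stand along their paths? The transition state is early in both paths.

One last pair of barriers remains to set beside the first pair. The barrier in electronic energy above the reactant at its lowest located minimum at B3LYP-D3(BJ)/def2-SVP in the gas phase on the E-alkene path, 7.0 kcal/mol, is lower than that on the Z-alkene path, 10.2 kcal/mol.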